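`O=c1o[cH:3][cH:2][cH:9][cH:7]1.C1CC1[CH:8]=[CH2:6]>>O=C1O[C@@H:3]2[CH:2]=[CH:9][C@H:7]1[C@@H:8](C1CC1)[CH2:6]2`

`O=c1o[cH:3][cH:2][cH:9][cH:7]1.Br[CH:8]=[CH2:6]>>O=C1O[C@@H:3]2[CH:2]=[CH:9][C@H:7]1[C@@H:8](Br)[CH2:6]2`

As drawn, from left to right, either reaction is a Diels-Alder reaction of a 2-pyrone with an alkene.

One thing differs between the two drawings: the alkene carries a cyclopropyl group in the cyclopropyl member and a bromine atom in the bromo member, on C8 in both. C8 is a reacting atom, and the changed group is bonded straight to it. In the cyclopropyl member the group is a three-carbon ring attached through one ring carbon; in the bromo member it is a single halogen atom. The other alkene carbon, C6, is a methylene end in both. The diene is the same molecule in both: a six-membered ring holding an oxygen bonded to a carbonyl carbon, plus the four carbons C3, C2, C9 and C7 in a row. C3 is bonded to the ring oxygen, C7 to the carbonyl carbon. Two bonds form: C7-C8 and C3-C6. C8-C6, C2-C3 and C7-C9 each drop to a single bond, and C9-C2 rises to a double bond. The products are bridged bicyclic lactones. C3 and C7 become bridgeheads, linked by three two-atom bridges: the ring oxygen with the carbonyl carbon, C2 with C9 as the new alkene, and C6 with C8, which carries the changed group.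

A barrier means, for both members, the height above the separated molecules; no lower barrier is named where the two lie within 1.0 kcal/mol; each structure is the one optimised in the gas phase, and the solvent model is laid on it by a single point; all barriers here are electronic energies from one level, B3LYP-D3(BJ)/def2-SVP.

The cyclopropyl member comes to a barrier of 16.4 kcal/mol in the gas phase, the bromo member to one of 17.2 kcal/mol: 0.8 kcal/mol apart, and so too close to call.

The barriers in a conductor-like polarizable continuum model of acetonitrile are 16.5 kcal/mol for the cyclopropyl member and 17.8 kcal/mol for the bromo member; between the two lies a gap of 1.3 kcal/mol, the cyclopropyl member being the lower.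

Going from the gas phase to the conductor-like model of acetonitrile, the barrier of the cyclopropyl member moves by +0.1 kcal/mol, that of the bromo member by +0.6 kcal/mol; the bromo member's barrier less the cyclopropyl member's makes a gap of +0.8 kcal/mol before the change and of +1.3 kcal/mol after, a move of 0.5 kcal/mol.

Across 178 counted pairs of 125 reactions in this class, by size, the median move is 0.6 kcal/mol for a barrier and 0.7 kcal/mol for a gap, and eight gaps of ten move by 1.2 kcal/mol or less; of the 128 pairs whose gap is called in the gas phase, the order is kept in the conductor-like model of acetonitrile by 111, turned round by none and too close to call for 17; this pair is among those counted.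

Should a further pair of this class come up, the gap in the conductor-like model of acetonitrile is usually found within 1.2 kcal/mol of the gap in the gas phase; against a gap's 0.7 kcal/mol, a barrier's own median move is 0.6 kcal/mol: no more; these numbers are on the change of medium alone, not on how true the continuum model is.

Here the gap moves by 0.5 kcal/mol and so lies within the 1.2 kcal/mol that eight of ten keep; the order of the two is too close to call in the gas phase and called in the conductor-like model of acetonitrile, with the cyclopropyl member the lower.

How often such an estimate holds was counted on some computed cases of the class; for further cases it may hold less often.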